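In `CS[C:6](=[S:9])[O:1][CH2:2][CH2:7]C(F)(F)C(F)(F)F`, C6 carries a methylthio group and a double bond to S9, and its third neighbour is O1. O1 is bonded to the methylene carbon C2. C2 is bonded to C7, which bears H7 and the pentafluoroethyl group.

Which bonds change? The step as drawn is `CS[C:6](=[S:9])[O:1][CH2:2][CH2:7]C(F)(F)C(F)(F)F>>CS[C:6]([SH:9])=[O:1].FC(F)(F)C(F)(F)[CH:7]=[CH2:2]`. H7-S9 forms, while H7-C7 and C2-O1 break. C7-C2 rises to a double bond, O1-C6 rises to a double bond and C6-S9 drops to a single bond. At the transition state the reacting atoms S9, C6, O1, C2, C7 and H7 form a ring of six atoms.

As drawn, from left to right, this step is a Chugaev elimination.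

What should the groups do to the barrier? The thiocarbonyl sulfur should be a reasonable hydrogen acceptor. One would expect the methylthio group to push electron density into the thiocarbonyl and help S9 capture H7. The forecaster reasoned that the pentafluoroethyl group would make H7 more acidic and easier to transfer. That group should also leave C2 bearing developing positive character next to an electron-poor neighbour. The forecaster judged that these two effects would roughly cancel.

And where should the step end? A thiocarbonyl turning into a carbonyl should be a strong stabilizing change. The fluoroalkyl group on the new alkene should make it a little less stable. The forecaster expected the step to be mildly uphill in electronic energy.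

How high is the climb? Barriers are counted from the reactant at its lowest located minimum; unless something else is named they are given in electronic energy, in the gas phase, at ωB97M-V/def2-TZVP//B3LYP-D3(BJ)/def2-SVP. The calculation gives a barrier of 44.6 kcal/mol in electronic energy above the reactant at its lowest located minimum at ωB97M-V/def2-TZVP//B3LYP-D3(BJ)/def2-SVP in the gas phase. The blind forecast of 36.0 kcal/mol for the barrier in electronic energy above the reactant at its lowest located minimum at ωB97M-V/def2-TZVP//B3LYP-D3(BJ)/def2-SVP in the gas phase lies 8.6 kcal/mol under the calculated value.

Does the level of theory move this number? Keeping the structures of the saddle point and of the minima on both sides as B3LYP-D3(BJ)/def2-SVP gave them, the barrier in electronic energy above the reactant at its lowest located minimum in the gas phase is 40.1 kcal/mol at B3LYP-D3(BJ)/def2-SVP, 41.8 kcal/mol at B3LYP-D3(BJ)/6-31G(d), 49.8 kcal/mol at M06-2X/6-31G(d), 42.7 kcal/mol at ωB97X-D/6-311+G(d,p) and 44.6 kcal/mol at ωB97M-V/def2-TZVP. Each shift can be read against the level that supplied the geometries. In electronic energy in the gas phase, the change from B3LYP-D3(BJ)/def2-SVP to B3LYP-D3(BJ)/6-31G(d)//B3LYP-D3(BJ)/def2-SVP raises the barrier, counted from the reactant at its lowest located minimum, by 1.7 kcal/mol. Next, in electronic energy in the gas phase, the change from B3LYP-D3(BJ)/def2-SVP to M06-2X/6-31G(d)//B3LYP-D3(BJ)/def2-SVP raises the barrier, counted from the reactant at its lowest located minimum, by 9.7 kcal/mol. Last, in electronic energy in the gas phase, the change from B3LYP-D3(BJ)/def2-SVP to ωB97X-D/6-311+G(d,p)//B3LYP-D3(BJ)/def2-SVP raises the barrier, counted from the reactant at its lowest located minimum, by 2.6 kcal/mol.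

What does a continuum solvent do? For acetonitrile, going from the gas phase to a conductor-like polarizable continuum model of acetonitrile at B3LYP-D3(BJ)/def2-SVP, in electronic energy, moves the barrier, counted from the reactant at its lowest located minimum, by 0.7 kcal/mol, which counts as about the same. With its second model, going from the gas phase to the SMD (solvation model based on density) continuum model of acetonitrile at B3LYP-D3(BJ)/def2-SVP, in electronic energy, moves the barrier, counted from the reactant at its lowest located minimum, by 0.5 kcal/mol, which counts as about the same. Toluene comes next: going from the gas phase to a conductor-like polarizable continuum model of toluene at B3LYP-D3(BJ)/def2-SVP, in electronic energy, moves the barrier, counted from the reactant at its lowest located minimum, by 0.4 kcal/mol, which counts as about the same. With its second model, going from the gas phase to the SMD (solvation model based on density) continuum model of toluene at B3LYP-D3(BJ)/def2-SVP, in electronic energy, moves the barrier, counted from the reactant at its lowest located minimum, by 0.2 kcal/mol, which counts as about the same.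

Where does the step lead? The path has a reaction energy of 12.1 kcal/mol in electronic energy between the minima at the two ends of the path at B3LYP-D3(BJ)/def2-SVP in the gas phase. It has a reaction energy of 10.3 kcal/mol in electronic energy between the minima at the two ends of the path at ωB97M-V/def2-TZVP//B3LYP-D3(BJ)/def2-SVP in the gas phase. The step has a reaction energy of 13.6 kcal/mol in electronic energy between the separate, relaxed molecules of the two sides at ωB97M-V/def2-TZVP//B3LYP-D3(BJ)/def2-SVP in the gas phase. The blind forecast of 6.0 kcal/mol for the reaction energy in electronic energy between the separate, relaxed molecules of the two sides at ωB97M-V/def2-TZVP//B3LYP-D3(BJ)/def2-SVP in the gas phase lies 7.6 kcal/mol under the calculated value.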